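The labels in the reaction as drawn name the bonds that have to be made and broken: `C[C@H:8]([CH3:1])[Se@:9](c1ccc(Cl)cc1)=[O:4]>>C[CH:8]=[CH2:1].Clc1ccc([Se:9][OH:4])cc1`. The step drawn here, read from left to right, is a selenoxide syn elimination. One bond forms, H1-O4, and two break, H1-C1 and C8-Se9. The left side is a single molecule, a selenium compound in which Se9 carries O4 through a double bond, a para-chlorophenyl ring, and an isopropyl group attached through C8. Both reacting carbons belong to that isopropyl group: C8 is its central carbon, bearing one hydrogen and an unlabelled methyl group, and C1 is one of its two methyl carbons, with H1 among its three hydrogens. Se9 is drawn as a stereocentre, and the selenium atom on the right side is drawn without one. The right side holds two molecules. One is propene, `[CH2:1]=[CH:8]C`, in which C1-C8 rises to a double bond, with C1 as the methylene end and C8 bearing the unlabelled methyl group. The other is the selenenic acid `[OH:4][Se:9]c1ccc(Cl)cc1`, in which O4 carries the former H1 and the selenium-oxygen bond, drawn double on the left, is drawn single. Throughout this class one molecule becomes two; the level is B3LYP-D3(BJ)/def2-SVP in the gas phase, for geometries and harmonic frequencies too; for both reaction energies the reactant side's energy is taken off the product side's: a difference between the separate, relaxed molecules of the two sides; each species counts as an ideal gas at 1 atm, 298.15 K. The correction of this step is -14.7 kcal/mol: its reaction energy is 4.6 kcal/mol in electronic energy and -10.1 kcal/mol in free energy. One molecule ends as two, so vibration has turned into free motion: the entropy term alone comes to -13.0 kcal/mol; the remaining -1.7 kcal/mol of the correction comes from zero-point energy and thermal enthalpy. Class aside, over 8,144 computed steps in which one molecule becomes two, none larger than 24 non-hydrogen atoms, the correction has a median of -15.1 kcal/mol, and four in five lie between -17.1 kcal/mol and -13.3 kcal/mol; a step of an unknown class can go by this: take 15.1 kcal/mol off its electronic reaction energy, give or take 2.0 kcal/mol. The margin is too narrow for some kinds of splitting, though, which take off about 18 kcal/mol. In this one class 106 steps are counted: median correction -15.1 kcal/mol, four fifths of them between -16.4 kcal/mol and -14.1 kcal/mol; this step lies inside that range. The finer rule puts the reaction energy in free energy of a further step of the class at its electronic reaction energy less 15.1 kcal/mol, margin 1.3 kcal/mol (how far that range reaches from its median); both margins are on the correction between the two kinds of energy, neither on the level's own error. On this step, by the count of molecules alone, 4.6 kcal/mol less 15.1 kcal/mol gives -10.5 kcal/mol, 0.4 kcal/mol from the computed -10.1 kcal/mol: inside the count's margin of 2.0 kcal/mol. With the class's median instead, 4.6 kcal/mol less 15.1 kcal/mol makes -10.5 kcal/mol, 0.4 kcal/mol away from the computed -10.1 kcal/mol, inside the class's margin of 1.3 kcal/mol; here the two rules come equally near.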